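In `CO[C@@H:1]([CH:5]=[CH2:8])[CH2:4][C:9](OC)=[CH2:3]>>CO/[CH:1]=[CH:5]/[CH2:8][CH2:3][C:9](OC)=[CH2:4]` a methoxy group sits on C1, and C1 also carries the vinyl group of C5 and C8 and the methylene carbon C4. The second methoxy group sits on C9, which is joined to C4 and bears the terminal methylene carbon C3. As drawn, C8-C3 forms and C1-C4 breaks. C5-C1 rises to a double bond, and so does C4-C9, while C8-C5 and C9-C3 each drop to a single bond. The step drawn here, read from left to right, is a Cope rearrangement. At the transition state the six reacting atoms form a ring with the shape of a boat.

The forecaster reasoned that the methoxy group on C1 would weaken the breaking bond and lower the barrier. It argued that the methoxy group on C9 should lower the barrier a little further. The forecaster pictured the boat as a costlier shape than the chair, with the inner carbons C5 and C9 coming close. It expected the two methoxy groups to trim the barrier of an unsubstituted boat. The forecaster also counted two enol ethers in the product against one in the reactant. It expected that exchange to make the step downhill.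

For the energies that come next, the level is ωB97M-V/def2-TZVP//B3LYP-D3(BJ)/def2-SVP in the gas phase, the energies are given in electronic energy and a barrier is counted from the reactant at its lowest located minimum, unless something else is named. The calculation places the saddle point at a barrier of 46.0 kcal/mol at ωB97M-V/def2-TZVP//B3LYP-D3(BJ)/def2-SVP in the gas phase, in electronic energy, above the reactant at its lowest located minimum. The blind forecast of 33.0 kcal/mol for the barrier in electronic energy above the reactant at its lowest located minimum at ωB97M-V/def2-TZVP//B3LYP-D3(BJ)/def2-SVP in the gas phase came out 13.0 kcal/mol too low.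

The same saddle point can be quoted in other kinds of energy. Zero-point energy enters with a barrier of 44.7 kcal/mol at ωB97M-V/def2-TZVP//B3LYP-D3(BJ)/def2-SVP in the gas phase, in electronic energy with zero-point energy, above the reactant at its lowest located minimum. The enthalpy of activation is the difference in enthalpy between the saddle point and the reactant. That climb comes out as a barrier of 44.2 kcal/mol at ωB97M-V/def2-TZVP//B3LYP-D3(BJ)/def2-SVP in the gas phase, in enthalpy, above the reactant at its lowest located minimum. Free energy comes next, as a barrier of 46.4 kcal/mol at ωB97M-V/def2-TZVP//B3LYP-D3(BJ)/def2-SVP in the gas phase, in free energy (harmonic, 1 atm), above the reactant at its lowest located minimum. The treatment of the low modes enters with a barrier of 45.6 kcal/mol at ωB97M-V/def2-TZVP//B3LYP-D3(BJ)/def2-SVP in the gas phase, in free energy (low modes after Grimme, 1 atm), above the reactant at its lowest located minimum. The standard state comes last, with a barrier of 45.6 kcal/mol at ωB97M-V/def2-TZVP//B3LYP-D3(BJ)/def2-SVP in the gas phase, in free energy (low modes after Grimme, 1 M), above the reactant at its lowest located minimum.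

The level of theory is the remaining variable on this path. Keeping the structures of the saddle point and of the minima on both sides as B3LYP-D3(BJ)/def2-SVP gave them, the barrier in electronic energy above the reactant at its lowest located minimum in the gas phase is 38.1 kcal/mol at B3LYP-D3(BJ)/def2-SVP, 38.3 kcal/mol at B3LYP-D3(BJ)/6-31G(d), 40.2 kcal/mol at PBE0-D3(BJ)/def2-TZVP and 46.0 kcal/mol at ωB97M-V/def2-TZVP. Two comparisons refer to the level of the geometry itself. With B3LYP-D3(BJ)/def2-SVP as the reference, B3LYP-D3(BJ)/6-31G(d)//B3LYP-D3(BJ)/def2-SVP moves the barrier, counted from the reactant at its lowest located minimum, by no more than 0.2 kcal/mol, in electronic energy in the gas phase: the two values count as about the same. With B3LYP-D3(BJ)/def2-SVP as the reference, PBE0-D3(BJ)/def2-TZVP//B3LYP-D3(BJ)/def2-SVP gives a barrier, counted from the reactant at its lowest located minimum, that is 2.1 kcal/mol higher, in electronic energy in the gas phase.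

The step ends with a -7.9 kcal/mol reaction energy at ωB97M-V/def2-TZVP//B3LYP-D3(BJ)/def2-SVP in the gas phase, in electronic energy, between the minima at the two ends of the path. A second value is a -8.7 kcal/mol reaction energy at B3LYP-D3(BJ)/def2-SVP in the gas phase, in electronic energy, between the minima at the two ends of the path. A third value is a -2.6 kcal/mol reaction energy at ωB97M-V/def2-TZVP//B3LYP-D3(BJ)/def2-SVP in the gas phase, in electronic energy, between the reactant and the product, each at its lowest located minimum. On the reaction energy, the blind forecast of -7.0 kcal/mol for the reaction energy in electronic energy between the reactant and the product, each at its lowest located minimum at ωB97M-V/def2-TZVP//B3LYP-D3(BJ)/def2-SVP in the gas phase came out 4.4 kcal/mol too low.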